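The five-membered ring of `CC[c:3]1o[cH:4][cH:1][cH:8]1` carries an ethyl group on C3, next to the ring oxygen. C4, the other carbon beside that oxygen, bears only hydrogen. In `CC(=O)OC[CH:7]=[O:6]` the aldehyde carbon C7 bears a hydrogen and the acetoxymethyl group, and O6 is its carbonyl oxygen. The step as drawn is `CC[c:3]1o[cH:4][cH:1][cH:8]1.CC(=O)OC[CH:7]=[O:6]>>CC[C@:3]12O[C@H:4]([CH:1]=[CH:8]1)[O:6][C@H:7]2COC(C)=O`. As drawn, from left to right, this step is a hetero-Diels-Alder reaction of a diene with a heterodienophile.

Two bonds form: C3-C7 forms between the ethyl-bearing ring carbon and the aldehyde carbon, and C4-O6 forms between the unsubstituted ring carbon and the carbonyl oxygen. In the drawn product, C7-O6 drops to a single bond, C3-C8 drops to a single bond, C1-C4 drops to a single bond, and C8-C1 rises to a double bond. At the saddle point the reacting atoms form a ring of six atoms, and the transition state is exo, with the acetoxymethyl group as the reference group. The saddle point and the minima on both sides were optimised at B3LYP-D3(BJ)/def2-SVP, and every other level here is a single point on those geometries. How high is the barrier to these changes, and how far does that number differ from level to level? What is the energy of the reaction at each level?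

The level is B3LYP-D3(BJ)/def2-SVP in the gas phase, the energies are given in electronic energy and a barrier is counted from the separated molecules, unless something else is named. The shifts come first, one level at a time. The level named after the same functional opens the series. From B3LYP-D3(BJ)/def2-SVP to B3LYP/6-31G(d)//B3LYP-D3(BJ)/def2-SVP the barrier, counted from the separated molecules, rises by 6.6 kcal/mol (this shift includes the effect of dropping the dispersion correction); both barriers are in electronic energy in the gas phase. Two levels that share one basis set come next. From B3LYP-D3(BJ)/def2-SVP to M06-2X/def2-TZVP//B3LYP-D3(BJ)/def2-SVP the barrier, counted from the separated molecules, rises by 3.3 kcal/mol; both barriers are in electronic energy in the gas phase. Beside it, from B3LYP-D3(BJ)/def2-SVP to PBE0-D3(BJ)/def2-TZVP//B3LYP-D3(BJ)/def2-SVP the barrier, counted from the separated molecules, moves by 0.4 kcal/mol: the two values count as about the same; both barriers are in electronic energy in the gas phase. The remaining level shares its basis set with the geometry's own level, and here from B3LYP-D3(BJ)/def2-SVP to ωB97X-D/def2-SVP//B3LYP-D3(BJ)/def2-SVP the barrier, counted from the separated molecules, rises by 1.2 kcal/mol; both barriers are in electronic energy in the gas phase.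

Now the barriers themselves. Level after level on the same structures (the saddle point and the minima on both sides, from B3LYP-D3(BJ)/def2-SVP), the barrier in electronic energy above the separated molecules in the gas phase reads 22.0 kcal/mol at B3LYP-D3(BJ)/def2-SVP, 28.6 kcal/mol at B3LYP/6-31G(d), 25.3 kcal/mol at M06-2X/def2-TZVP, 21.6 kcal/mol at PBE0-D3(BJ)/def2-TZVP and 23.2 kcal/mol at ωB97X-D/def2-SVP.

The energy of the whole reaction remains. The geometry's own level has a reaction energy of 3.1 kcal/mol between the separate, relaxed molecules of the two sides, in electronic energy at B3LYP-D3(BJ)/def2-SVP in the gas phase. The series continues with a reaction energy of 9.2 kcal/mol between the separate, relaxed molecules of the two sides, in electronic energy at B3LYP/6-31G(d)//B3LYP-D3(BJ)/def2-SVP in the gas phase, and then with a reaction energy of 1.1 kcal/mol between the separate, relaxed molecules of the two sides, in electronic energy at M06-2X/def2-TZVP//B3LYP-D3(BJ)/def2-SVP in the gas phase. The two remaining levels have a reaction energy of -0.8 kcal/mol between the separate, relaxed molecules of the two sides, in electronic energy at PBE0-D3(BJ)/def2-TZVP//B3LYP-D3(BJ)/def2-SVP in the gas phase and a reaction energy of -1.2 kcal/mol between the separate, relaxed molecules of the two sides, in electronic energy at ωB97X-D/def2-SVP//B3LYP-D3(BJ)/def2-SVP in the gas phase.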